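A: Here is the problem. Take the rearrangement `CC([CH:6]=[O:5])[C:2](C)([OH:4])[CH2:1]C>>CC([CH:6]([OH:5])[CH2:1]C)[C:2](C)=[O:4]`, in which one molecule gives one molecule. How high is the barrier, and where between the two sides does the transition state stand? Energies are given in electronic energy at B3LYP-D3/TZVP in the gas phase, unless something else is named, and a barrier is counted from the reactant as the data set optimised it on its own. The RGD1 data set reports no path followed from this saddle point at a DFT level; it assigned the saddle point to this reaction with a trained classifier; the energies, at B3LYP-D3/TZVP, are the set's own, and the bond orders and charges are ours, at B3LYP-D3(BJ)/def2-SVP on the set's geometries.

B: Read the structures for me before any number.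

A: In the reactant C2 carries a methyl group, the hydroxyl group made of O4 and H4, and the ethyl group that begins at C1. One carbon further stands the aldehyde, C6 double-bonded to O5. In the product the ethyl group stands on C6, the former H4 stands on O5, and C2 is a ketone carbon.

B: Which bonds change, then?

A: C6-C1 forms and O5-H4 forms. C1-C2 breaks and O4-H4 breaks. C2-O4 rises to a double bond, and C6-O5 drops to a single bond.

B: What shape does that give the saddle point?

A: The six named atoms close a ring: C1, C2, O4, H4, O5, C6. What separations does that ring show? The calculation gives C6-C1 at 2.19 Å and O5-H4 at 1.42 Å and C1-C2 at 2.39 Å and O4-H4 at 1.08 Å at the transition state.

B: Lengths alone do not tell me how much of each bond is there. What do you use?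

A: Bond orders: charges are IAO charges and bond orders are Wiberg bond orders in the IAO basis, at B3LYP-D3(BJ)/def2-SVP on the data set's geometries. For the ethyl group held between two carbons, the calculation gives C1-C2 with a bond order of 0.30 at the transition state and C6-C1 with a bond order of 0.41.

B: And as shares of each bond's change?

A: On the carbon side, C1-C2 stands at 69% of its change in bond order, and C6-C1 stands at 42% of its change in bond order. At the transition state, C1-C2 is further along than C6-C1.

B: Now the hydrogen between the two oxygens.

A: There O4-H4 stands at 30% of its change in bond order at the transition state, and O5-H4 stands at 28% of its change in bond order. O4-H4 and O5-H4 are about equally far along at the transition state. Set against the breaking carbon-carbon bond, at the transition state, O4-H4 is less advanced than C1-C2.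

B: How evenly do the four bonds share the change?

A: The calculation gives a synchronicity of 0.79 at the transition state. As for the mean, on average the four forming and breaking bonds stand at 42% of their change in bond order at the transition state, and this is a central transition state.

B: Then the height. What does moving an ethyl group across this ring cost?

A: The calculation gives a 59.7 kcal/mol barrier in electronic energy at B3LYP-D3/TZVP in the gas phase (above the reactant as the data set optimised it on its own).

B: And how do the two sides compare in energy?

A: The calculation gives a reaction energy in electronic energy at B3LYP-D3/TZVP in the gas phase (between the molecules of the two sides, each as the data set optimised it on its own) that comes to -8.2 kcal/mol. For the way back it gives a 67.9 kcal/mol reverse barrier in electronic energy at B3LYP-D3/TZVP in the gas phase (above the product as the data set optimised it on its own).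

The answer: a barrier of 59.7 kcal/mol in electronic energy at B3LYP-D3/TZVP in the gas phase (above the reactant as the data set optimised it on its own); a central transition state.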